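You have two bonds to make in `C[C:7]#[N+:3][CH2-:9].COC[C:8]#[C:4]C>>COC[C:8]1=[C:4](C)[C:7](C)=[N:3][CH2:9]1`: C7-C4 and C9-C8, and the drawing shows none breaking. Where do they come from? Start with `[CH2-:9][N+:3]#[C:7]C`. C7 carries a methyl group and is triply bonded to N3, and N3 in turn holds the methylene end, C9. Now take the alkyne `C[C:4]#[C:8]COC`. C4 carries a methyl group, and C8 carries the methoxymethyl group. Join C7 to C4 and C9 to C8, and you have the product `COC[C:8]1=[C:4](C)[C:7](C)=[N:3][CH2:9]1`, with a five-membered ring. Between the reactants and the ring, C4-C8 and N3-C7 each go from drawn triple to drawn double.

Now make one change. Swap the alkyne for `C[C:4]#[C:8]OC`, and everything else stays as it was. What has moved? Only the group on C8, an atom that gains a bond. In the methoxymethyl member, a methylene carbon stands between the oxygen and C8. In the methoxy member, the oxygen sits directly on C8.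

That leaves you with some open questions. What happens to the barrier? What happens at C8 and at its neighbour C4? How evenly do the two new bonds form? And where does each reaction end?

Take the barrier to begin with. What follows is electronic energy at ωB97M-V/def2-TZVP on geometries from B3LYP-D3(BJ)/def2-SVP in the gas phase, with each barrier counted from the separated molecules, wherever nothing else is named. In the calculation, the barrier in electronic energy above the separated molecules at ωB97M-V/def2-TZVP//B3LYP-D3(BJ)/def2-SVP in the gas phase of the methoxy member lies 1.1 kcal/mol above that of the methoxymethyl member.

Next, look at the two transition states. By bond order is meant the Wiberg bond order in the IAO basis, by charge the IAO charge, at B3LYP-D3(BJ)/def2-SVP. Where do they stand on the path? As computed, the transition state is early in both members. Which of the new bonds has come further, C9-C8 on the changed atom or C7-C4? For the methoxymethyl member, the calculation has a clear answer: C7-C4 and C9-C8 are about equally far along at the transition state of the methoxymethyl member. How evenly do the bonds change in the pair? Here, the synchronicity at the transition state of the methoxymethyl member, 0.99, is larger than that at the transition state of the methoxy member, 0.87. Across the two members, the two members are about the same in the mean share of their change in bond order that the two forming bonds have made, the charge on C7 and the charge on C9, all at the transition state.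

What differs, then? Go to the atom that carries the change. In the optimised structures, the charge on C8 at the transition state of the methoxy member, 0.08 e, is more positive than that at the transition state of the methoxymethyl member, -0.12 e. And what about its neighbour? At that atom, the charge on C4 at the transition state of the methoxymethyl member, -0.06 e, is more positive than that at the transition state of the methoxy member, -0.15 e.

Where does the step end? By the calculation, the reaction energy in electronic energy between the separate, relaxed molecules of the two sides at ωB97M-V/def2-TZVP//B3LYP-D3(BJ)/def2-SVP in the gas phase for the methoxy member, -105.2 kcal/mol, is lower than that for the methoxymethyl member, -96.4 kcal/mol.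

Now go back to the barriers for a final look: in the calculation, the barrier in electronic energy above the separated molecules at B3LYP-D3(BJ)/def2-SVP in the gas phase for the methoxy member, 7.9 kcal/mol, is higher than that for the methoxymethyl member, 6.3 kcal/mol.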